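What can be read off the drawings before any number is asked for? In the hydrogen member, `[H]/[N:6]=[C:5](\N)[C:7](=C)[CH:8](C)C`, an isopropyl carbon C8 hangs on C7, which also bears a terminal methylene group and is joined to the amidine carbon C5. C5 bears an amino group of its own and a double bond to N6. The product `C=[C:7]=[C:5](N)[NH:6][CH:8](C)C` has C8 on N6. Between the two drawings C8-C7 breaks and C8-N6 forms, C5-C7 rises to a double bond and C5-N6 drops to a single bond. The four reacting atoms C8, C7, C5 and N6 make a ring of four at the transition state.

What is changed in the second reaction? Only the group on N6: a hydrogen there gives way to an amino group, as in `C=[C:7](/[C:5](N)=[N:6]/N)[CH:8](C)C`, which goes to `C=[C:7]=[C:5](N)[N:6](N)[CH:8](C)C`. The change sits directly on an atom that receives a new bond.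

What would one make of that without a calculation? The forecaster reasoned that the lone pair of the added amino group stabilises the reactant by conjugation with the carbon-nitrogen double bond, and that the product would lack this help. It thought that the neighbouring lone pairs on the two nitrogens of the product should repel each other. The forecaster expected both effects to be felt partly at the transition state. It also expected the added group to take up room around N6 where the isopropyl carbon arrives. Against this the forecaster thought that the adjacent lone pair could make N6 a somewhat stronger nucleophile. The forecaster concluded that the hydrogen member would have the lower barrier, and that the gap should be moderate.

Before any energy, the convention has to be known: the level is B3LYP-D3/TZVP in the gas phase and the energies are given in electronic energy, unless something else is named; a barrier is counted from the reactant as the data set optimised it on its own. The energies are the RGD1 data set's own, at B3LYP-D3/TZVP; the set assigned each saddle point to its reaction with a trained classifier and reports no path followed from any of them at a DFT level; bond orders and charges are ours, at B3LYP-D3(BJ)/def2-SVP on the data set's geometries. As to which member comes out below the other, the blind forecast that the hydrogen member would have the lower barrier does not hold: the barrier in electronic energy at B3LYP-D3/TZVP in the gas phase (above the reactant as the data set optimised it on its own) for the amino member, 88.2 kcal/mol, is lower than that for the hydrogen member, 94.9 kcal/mol. On the size of the difference, the blind forecast of 3.0 kcal/mol for the gap by which the hydrogen member would lie below the other, both barriers taken in electronic energy at B3LYP-D3/TZVP in the gas phase (above the reactant as the data set optimised it on its own), came out 9.7 kcal/mol too large. Stated from one member to the other, the barrier in electronic energy at B3LYP-D3/TZVP in the gas phase (above the reactant as the data set optimised it on its own) of the amino member lies 6.7 kcal/mol below that of the hydrogen member.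

Where does each step finish in energy? The calculation finds that the reaction energy in electronic energy at B3LYP-D3/TZVP in the gas phase (between the molecules of the two sides, each as the data set optimised it on its own) for the amino member, 32.1 kcal/mol, is higher than that for the hydrogen member, 28.3 kcal/mol.

What do the two saddle points look like bond by bond? One definition is needed: by bond order is meant the Wiberg bond order in the IAO basis, by charge the IAO charge, at B3LYP-D3(BJ)/def2-SVP on the data set's geometries. The changed group stands on N6. The bond to ask about next is C8-N6, set beside C8-C7: at the transition state of the hydrogen member, C8-N6 is less advanced than C8-C7, and at the transition state of the amino member, C8-C7 is further along than C8-N6. On position, the transition state is central in both members. Beyond that, the two members are about the same in the mean share of their change in bond order that the two forming and breaking bonds have made and the synchronicity, all at the transition state.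

What remains to be known is the charge on the reacting atoms. At the nitrogen that bears the changed group, the charge on N6 at the transition state of the hydrogen member, -0.48 e, is more negative than that at the transition state of the amino member, -0.21 e. At the carbon that gives up the isopropyl group, the charge on C7 at the transition state of the amino member, -0.21 e, is more positive than that at the transition state of the hydrogen member, -0.24 e. At the migrating carbon itself, the charge on C8 at the transition state of the amino member, -0.01 e, is more negative than that at the transition state of the hydrogen member, 0.05 e. Does the charge on C8 go along with the barrier in this pair?

In this pair the lower barrier in electronic energy at B3LYP-D3/TZVP in the gas phase goes with the more negative charge on C8 at the transition state.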